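`Brc1ccc(-[n:9]2[n:7][cH:8][n:6][n:5]2)cc1`

Notes to self, tetrazole step. The ring has five atoms: N9, N7, C8, N6 and N5. N9 carries the bromophenyl ring, with the bromine para to it. C8 carries a single hydrogen, and N5, N6 and N7 carry no group at all. The step as drawn is `Brc1ccc(-[n:9]2[n:7][cH:8][n:6][n:5]2)cc1>>Brc1ccc([N-:9][N+:7]#[CH:8])cc1.[N:6]#[N:5]`. As drawn, from left to right, this step is a loss of dinitrogen from a 2-substituted tetrazole to a nitrile imine. Two bonds break, C8-N6 and N9-N5. The N5 and N6 pair leaves as dinitrogen. N9, N7 and C8 stay behind as a three-atom chain on the bromophenyl ring, drawn with a formal negative charge on N9 and a formal positive charge on N7.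

What would one guess from the drawing alone? The forecaster reasoned that tearing an aromatic ring apart would be costly. The forecaster reasoned that the bromophenyl ring would help somewhat by spreading the negative charge developing on N9. The bromine was expected to add a little help through induction. The hydrogen on C8 was expected to offer none. For the products, the forecaster reasoned that dinitrogen was an extremely stable molecule. The forecaster judged the charge-separated dipole costly to form from an aromatic ring. With no solvent to help, the balance should sit moderately uphill.

This one saddle point can be quoted as several barriers, so I pin down the convention now. Here the level is ωB97M-V/def2-TZVP//B3LYP-D3(BJ)/def2-SVP in the gas phase, energies are told in electronic energy and a barrier is measured from the reactant at its lowest located minimum, save where something else is named. The calculation finds a barrier that comes to 47.7 kcal/mol in electronic energy above the reactant at its lowest located minimum at ωB97M-V/def2-TZVP//B3LYP-D3(BJ)/def2-SVP in the gas phase. The blind forecast of 42.0 kcal/mol for the barrier in electronic energy above the reactant at its lowest located minimum at ωB97M-V/def2-TZVP//B3LYP-D3(BJ)/def2-SVP in the gas phase proved 5.7 kcal/mol too low.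

Next, the same geometries under other levels. One set of structures, the saddle point and the minima on both sides as optimised at B3LYP-D3(BJ)/def2-SVP, gives a barrier in electronic energy above the reactant at its lowest located minimum in the gas phase of 40.0 kcal/mol at B3LYP-D3(BJ)/def2-SVP, 39.9 kcal/mol at B3LYP-D3(BJ)/6-31G(d), 46.7 kcal/mol at M06-2X/def2-TZVP, 46.5 kcal/mol at PBE0-D3(BJ)/def2-TZVP and 47.7 kcal/mol at ωB97M-V/def2-TZVP. Now each shift against the geometry's own level. Swapping the basis set alone, with B3LYP-D3(BJ)/def2-SVP as the reference, B3LYP-D3(BJ)/6-31G(d)//B3LYP-D3(BJ)/def2-SVP moves the barrier, counted from the reactant at its lowest located minimum, by no more than 0.1 kcal/mol, in electronic energy in the gas phase: the two values count as about the same. Moving to another functional and basis set, with B3LYP-D3(BJ)/def2-SVP as the reference, M06-2X/def2-TZVP//B3LYP-D3(BJ)/def2-SVP gives a barrier, counted from the reactant at its lowest located minimum, that is 6.7 kcal/mol higher, in electronic energy in the gas phase. The remaining comparison is this: with B3LYP-D3(BJ)/def2-SVP as the reference, PBE0-D3(BJ)/def2-TZVP//B3LYP-D3(BJ)/def2-SVP gives a barrier, counted from the reactant at its lowest located minimum, that is 6.5 kcal/mol higher, in electronic energy in the gas phase.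

Continuum solvent comes last, with two models for each of the two solvents. Going from the gas phase to a conductor-like polarizable continuum model of acetonitrile at B3LYP-D3(BJ)/def2-SVP, in electronic energy, raises the barrier, counted from the reactant at its lowest located minimum, by 1.6 kcal/mol. In the second model of that solvent, going from the gas phase to the SMD (solvation model based on density) continuum model of acetonitrile at B3LYP-D3(BJ)/def2-SVP, in electronic energy, raises the barrier, counted from the reactant at its lowest located minimum, by 3.1 kcal/mol. Now the other solvent. Going from the gas phase to a conductor-like polarizable continuum model of toluene at B3LYP-D3(BJ)/def2-SVP, in electronic energy, moves the barrier, counted from the reactant at its lowest located minimum, by 1.0 kcal/mol: the two values count as about the same. Its second model behaves differently: going from the gas phase to the SMD (solvation model based on density) continuum model of toluene at B3LYP-D3(BJ)/def2-SVP, in electronic energy, raises the barrier, counted from the reactant at its lowest located minimum, by 2.5 kcal/mol.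

Now where the step leads. The path ends with a 20.0 kcal/mol reaction energy in electronic energy between the minima at the two ends of the path at ωB97M-V/def2-TZVP//B3LYP-D3(BJ)/def2-SVP in the gas phase. The same path has an 18.5 kcal/mol reaction energy in electronic energy between the minima at the two ends of the path at B3LYP-D3(BJ)/def2-SVP in the gas phase. The step shows a 21.5 kcal/mol reaction energy in electronic energy between the separate, relaxed molecules of the two sides at ωB97M-V/def2-TZVP//B3LYP-D3(BJ)/def2-SVP in the gas phase. The blind forecast of 14.0 kcal/mol for the reaction energy in electronic energy between the separate, relaxed molecules of the two sides at ωB97M-V/def2-TZVP//B3LYP-D3(BJ)/def2-SVP in the gas phase proved 7.5 kcal/mol too low.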